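What happens between the atoms of this diene and this aldehyde, and what barrier does the step have?

Let us begin with the groups on the drawing: a chlorine stands on one end of the diene `C=C/C=C/Cl`, and a cyclopropyl ring stands on the carbonyl carbon of the aldehyde `O=CC1CC1`. With labels on the reacting atoms, the whole reaction is `Cl/[CH:2]=[CH:7]/[CH:1]=[CH2:9].C1CC1[CH:3]=[O:4]>>Cl[C@H:2]1[CH:7]=[CH:1][CH2:9][C@@H:3](C2CC2)[O:4]1`.

The step drawn here, read from left to right, is a hetero-Diels-Alder reaction of a diene with a heterodienophile.

Take the diene atom by atom. It is a chain of four carbons, C2, C7, C1 and C9, with double bonds drawn at C7-C2 and C9-C1. C2 bears the chlorine and one hydrogen, C7 and C1 bear one hydrogen each, and C9 is a methylene end with two hydrogens. In the aldehyde, C3 bears one hydrogen and the cyclopropyl ring, and it is doubly bonded to O4. The three-membered ring and the chlorine are attached in the same way on both sides of the arrow.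

Two bonds form in this step. C9-C3 joins the methylene end of the diene to the carbonyl carbon, and C2-O4 joins the chlorine-bearing end to the carbonyl oxygen. C9-C1 drops to a single bond, C7-C2 drops to a single bond, and C3-O4 drops to a single bond, while C1-C7 rises to a double bond. The transition state is endo, and at the saddle point the reacting atoms form a ring of six atoms.

The product `Cl[C@H:2]1[CH:7]=[CH:1][CH2:9][C@@H:3](C2CC2)[O:4]1` contains a new ring of five carbons and one oxygen. C2 now bears chlorine, hydrogen and O4, and C3 bears the cyclopropyl ring, hydrogen and O4.

Gas phase, electronic energies, barriers from the separated molecules; the geometries come from B3LYP-D3(BJ)/def2-SVP. This step's barrier is 23.8 kcal/mol at B3LYP-D3(BJ)/def2-SVP and 26.7 kcal/mol at B3LYP-D3(BJ)/def2-TZVP: it moves by +2.9 kcal/mol. The class's own record, 638 steps computed alike: a median move of +3.9 kcal/mol, eight of ten from +3.0 kcal/mol to +4.9 kcal/mol: this step lies under the lower end of that span. The barrier at B3LYP-D3(BJ)/def2-SVP with the class's median added came within 1.0 kcal/mol of the barrier at B3LYP-D3(BJ)/def2-TZVP in eight of ten or more of these steps: allow for as much on a next step of the class. Tried on this step: 27.7 kcal/mol expected, 26.7 kcal/mol found at B3LYP-D3(BJ)/def2-TZVP: off by 1.0 kcal/mol, inside the allowance.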